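`C=[CH:6][N:2]=[C:3](O)[OH:4]`

What has to be known before anything else is which bonds are at stake. H4-H6 forms. C6-H6 breaks, and O4-H4 breaks as well. That is what the labelled reaction `C=[CH:6][N:2]=[C:3](O)[OH:4]>>C=[C:6]=[N:2][C:3](O)=[O:4].[H][H]` shows when the two sides are read against each other.

The reactant `C=[CH:6][N:2]=[C:3](O)[OH:4]` carries H6 on the vinyl carbon C6, which is bonded to the nitrogen N2. N2 is doubly bonded to C3, and C3 bears two hydroxyl groups, one of them O4 with H4. On the product side stand `C=[C:6]=[N:2][C:3](O)=[O:4]` and the hydrogen molecule `[H][H]`. In the drawn structures C6-N2 rises to a double bond, C3-N2 drops to a single bond, and C3-O4 rises to a double bond. Counting round H4, O4, C3, N2, C6 and H6, the reacting atoms form a ring of six atoms at the transition state.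

The drawing leaves several things open. Do the two bonds to hydrogen give way one after the other, or as a pair? Where on the path does the transition state lie? How high is the barrier?

A sceptic first asks what the words mean. For the electronic quantities, the charges are IAO charges and the bond orders are of Wiberg's kind, in the IAO basis. For the heights, energies are given in electronic energy at B3LYP-D3(BJ)/def2-SVP in the gas phase, unless something else is named, and a barrier is counted from the minimum at the reactant end of the path.

Now the path, from the reactant end. The things to watch are the distance between the two hydrogen atoms and the two bonds that hold them to carbon and oxygen. In the calculation, 22% into the stretch of the path in which the bonds change, the electronic energy at B3LYP-D3(BJ)/def2-SVP in the gas phase stands at 36.3 kcal/mol above the minimum at the reactant end of the path; H4-H6 is 1.14 Å long (bond order 0.21), C6-H6 is 1.36 Å long (0.65), O4-H4 is 1.20 Å long (0.59).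

What must be asked next is where the top of the path stands. By the computed path, the transition state comes at 50% of the stretch of the path in which the bonds change. How do the three bonds stand at that place? There, 50% into the stretch of the path in which the bonds change, the electronic energy at B3LYP-D3(BJ)/def2-SVP in the gas phase stands at 50.7 kcal/mol above the minimum at the reactant end of the path; H4-H6 is 0.87 Å long (bond order 0.62), C6-H6 is 1.65 Å long (0.25), O4-H4 is 1.52 Å long (0.22).

Past the top, the question is what still ties the two hydrogen atoms to the rest of the molecule. On the product side, 77% into that stretch the energy stands at 46.1 kcal/mol; H4-H6 is 0.77 Å long (bond order 0.84), C6-H6 is 1.95 Å long (0.08), O4-H4 is 1.76 Å long (0.08).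

The question of sequence can be put for the two breaking bonds. Each has its own mark on the path: O4-H4 is half changed at 33% of the stretch of the path in which the bonds change, and C6-H6 is half changed at 34% of that stretch. As for their order, along the path O4-H4 and C6-H6 change together.

There remains the height. The path's own level yields a barrier in electronic energy above the minimum at the reactant end of the path at B3LYP-D3(BJ)/def2-SVP in the gas phase that comes to 50.7 kcal/mol. How does a second level see the same geometries? It returns a barrier in electronic energy above the minimum at the reactant end of the path at ωB97M-V/def2-TZVP//B3LYP-D3(BJ)/def2-SVP in the gas phase that comes to 56.8 kcal/mol.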